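The question: through which bond changes does the step `C[C-:2]([CH:7]=[CH2:8])[N+:5](c1ccoc1)=[CH2:6]>>C[C:2]1=[CH:7][CH2:8][CH2:6][N:5]1c1ccoc1` run, and how high is its barrier? C2 carries the formal negative charge and bears a methyl group, the vinyl group made of C7 and C8, and N5. N5 carries the formal positive charge and bears a furan ring, joined through a ring carbon, and the methylene end C6, by a double bond. C8 is the methylene end of the vinyl group. As drawn, from left to right, this step is a 1,5-electrocyclisation of a C-vinyl azomethine ylide. The product has a ring of five atoms: C2, C7, C8, C6 and N5. C6-C8 is the new bond, and no drawn bond breaks. N5-C6 drops to a single bond, C7-C8 drops to a single bond, and C2-C7 rises to a double bond.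

How far apart are C6 and C8 at the transition state, and how far have the other bonds moved by then? The optimised structure has C6-C8 measuring 2.52 Å at the transition state, against C6-C8 measuring 1.54 Å at the product end of the path. By bond order is meant the Wiberg bond order in the IAO basis, by charge the IAO charge, at B3LYP-D3(BJ)/def2-SVP. For the new bond, C6-C8 has made 26% of its change in bond order at the transition state, with a bond order of 0.40 for C6-C8. The other three bonds stand at a bond order of 1.45 for C2-C7, a bond order of 1.27 for N5-C6 and a bond order of 1.49 for C7-C8. Does either methylene end change its charge on the way there? The calculation has a charge of -0.34 e on C6 at the reactant end of the path and a charge of -0.28 e on C6 at the transition state. For the other end it has a charge of -0.36 e on C8 at the reactant end of the path and a charge of -0.34 e on C8 at the transition state. Where on the path does this point lie? The transition state is early, and the path runs in one stage.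

What does the step cost? The setting, unless another is named: electronic energy, ωB97X-D/def2-SVP//B3LYP-D3(BJ)/def2-SVP, the gas phase, with a barrier measured from the reactant at its lowest located minimum. The ring closure comes with a barrier of 9.3 kcal/mol at ωB97X-D/def2-SVP//B3LYP-D3(BJ)/def2-SVP in the gas phase, in electronic energy, above the reactant at its lowest located minimum. Where does the step end? It ends with a reaction energy of -51.2 kcal/mol at ωB97X-D/def2-SVP//B3LYP-D3(BJ)/def2-SVP in the gas phase, in electronic energy, between the reactant and the product, each at its lowest located minimum.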